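Before any energy, read the groups off the left-hand side of `CN(C)[C@H]1C[C@H:6]2[CH:9]=[N:5][C@@H:2]1[N:8]=[N:1]2>>CN(C)[C@H]1C[CH:6]=[CH:9][N:5]=[CH:2]1.[N:1]#[N:8]`. What sits on the reacting atoms? C2 carries one hydrogen and is bonded to N5, to N8 and to the ring carbon that bears the dimethylamino group. The dimethylamino group therefore stands next to C2, one carbon out, and on neither of the bonds that break. C6 also carries one hydrogen and is bonded to N1, to C9 and to a methylene group, and that methylene group links C6 to the amine-bearing carbon. C9 carries a hydrogen and is joined to N5 by a double bond. N1 and N8 carry no substituent at all: each has its one carbon, and a double bond joins the two of them.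

Now count the bridges. C2 and C6 are the bridgeheads of a bicyclic skeleton, and three bridges of two atoms run between them: N8 and N1, N5 and C9, and the two carbons with the amine. Each ring of that skeleton has six atoms.

Which atoms leave? The right-hand side shows `[N:1]#[N:8]`, the nitrogen molecule, made of N1 and N8. For that pair to go free, two bonds must break: C6-N1 and N8-C2. No new bond forms between separate atoms. What stays is `CN(C)[C@@H]1[CH:2]=[N:5][CH:9]=[CH:6]C1`, a single ring of six atoms, one of them nitrogen. Walk along the bridge that remains: C6-C9 rises to a double bond, N5-C9 drops to a single bond, and C2-N5 rises to a double bond. The dimethylamino group and the methylene group keep every bond they had. How high, then, is the saddle point between the bicyclic reactant and these two products?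

Each number in a solvent rests on single points at the gas-phase geometries, in electronic energy at B3LYP-D3(BJ)/def2-SVP, and is set against the gas phase; the barrier is counted from the minimum at the reactant end of the path; up to 0.5 kcal/mol counts as about the same. For this step the calculation finds a barrier of 7.3 kcal/mol in the gas phase. The conductor-like model raises the barrier by 1.8 kcal/mol in acetonitrile and raises it by 1.0 kcal/mol in toluene. SMD raises the barrier by 2.4 kcal/mol in acetonitrile and raises it by 1.3 kcal/mol in toluene. Between the conductor-like model and SMD the barrier differs most for acetonitrile: by 0.6 kcal/mol, SMD's being the higher. Charges are IAO charges. The labelled atoms are the bridgehead carbons C2 and C6, the bridge nitrogens N1 and N8, and C9 and N5 of the third bridge: C6-N1 and N8-C2 break, N1-N8 rises to a triple bond, C6-C9 and C2-N5 rise to double bonds, and N5-C9 drops to a single bond. The labelled atoms bear about as much charge, whatever its sign, at the transition state as at the reactant end of the path. Of every 100 steps computed alike whose labelled atoms bear about as much charge, signs aside, at the transition state, acetonitrile in the conductor-like model lowers the barrier in 51, leaves it about the same in 33 and raises it in 16: this step is one of the 16 with the higher barrier; in SMD acetonitrile raises this step's barrier.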